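What could be seen before any number existed, and what could not? The forecaster had the drawn molecules, `[SH-:2]` and `[Br:8][CH2:3]C1CC1`, and the list of bonds that change: S2-C3 forms and C3-Br8 breaks. C3 is a methylene carbon that carries Br8 and is attached to a three-membered carbon ring. S2 bears the formal negative charge and one hydrogen. What stayed hidden was every energy, every length at the saddle point and every bond order.

From that, the forecaster reasoned toward a barrier. It thought that the ring next to the reacting carbon would leave the approach of the sulfur open enough. The forecaster assumed that the ring would take no electronic part in the displacement, which is probably mistaken, since a cyclopropyl ring can donate electron density to an adjacent reacting carbon. It reasoned that a soft nucleophile with a soft leaving group should make the climb easy, but it expected the surrounding polar medium to hold the free anion well and to add to the climb. For the geometry, the forecaster pictured both partial bonds as stretched by a like amount beyond ordinary single bonds. It judged the two end groups to be alike in softness, and it concluded that the transition state would be central.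

Now the questions, one at a time. Names are needed for the two molecules: partner A is `[SH-:2]`, which bears S2, and partner B is `[Br:8][CH2:3]C1CC1`, which bears C3 and Br8.

Where do the two changing bonds stand at the saddle point? Take the new bond to sulfur. The optimised structure has S2-C3 measuring 2.87 Å at the transition state, against S2-C3 measuring 1.85 Å at the product end of the path. On this distance, the blind forecast of 2.35 Å for S2-C3 at the transition state came out 0.52 Å too short.

And the bond to bromine? It starts with C3-Br8 measuring 2.01 Å at the reactant end of the path, and the saddle point shows C3-Br8 measuring 2.52 Å at the transition state. The forecast of 2.40 Å for C3-Br8 came out 0.12 Å too short, which counts as a hit.

Lengths of bonds to different elements are awkward to set side by side, and a common scale is needed. For what follows, bond orders are Wiberg bond orders in the IAO basis and charges are IAO charges, at B3LYP-D3(BJ)/ma-def2-SVP (with p functions on hydrogen). On that scale the saddle point carries a bond order of 0.26 for S2-C3 at the transition state and a bond order of 0.45 for C3-Br8. How far is that toward the product? S2-C3 has covered 25% of the way to its product bond order at the transition state, and C3-Br8 has covered 52% of the way to its product bond order. Across the pair, the two forming and breaking bonds have made 39% of their change in bond order on average. As to where the saddle point lies along the way, the blind forecast that the transition state would be central does not hold: this is an early transition state.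

Has charge moved by then? In the calculation S2 goes from -1.05 e on S2 at the reactant end of the path to -0.86 e on S2 at the transition state. Br8 goes from -0.17 e on Br8 at the reactant end of the path to -0.64 e on Br8 at the transition state. Counted by molecule, partner A has given up 0.21 e of charge at the transition state.

Which orbitals carry that flow? The gap from the HOMO of partner A to the LUMO of partner B at B3LYP-D3(BJ)/ma-def2-SVP (with p functions on hydrogen), 4.8 eV, is smaller than the gap from the HOMO of partner B to the LUMO of partner A at B3LYP-D3(BJ)/ma-def2-SVP (with p functions on hydrogen), 8.2 eV.

Only now does the height of the climb come into question, and an energy means nothing until its convention is fixed: unless something else is named, an energy here is an electronic energy at ωB97X-D/def2-TZVP on geometries from B3LYP-D3(BJ)/ma-def2-SVP (with p functions on hydrogen) in a conductor-like polarizable continuum model of acetonitrile, and a barrier is counted from the separated molecules; the geometries were optimised in that medium too.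

What does reaching the saddle-point shape cost each molecule by itself? The electronic distortion energy of partner A at B3LYP-D3(BJ)/ma-def2-SVP (with p functions on hydrogen) in a conductor-like polarizable continuum model of acetonitrile, 0.0 kcal/mol, is smaller than that of partner B, 13.2 kcal/mol. Against that cost the calculation sets an electronic interaction energy of -4.8 kcal/mol between the two distorted partners at the transition state at B3LYP-D3(BJ)/ma-def2-SVP (with p functions on hydrogen) in a conductor-like polarizable continuum model of acetonitrile.

What lies on the far side? The products sit at a reaction energy of -29.5 kcal/mol in electronic energy between the separate, relaxed molecules of the two sides at ωB97X-D/def2-TZVP//B3LYP-D3(BJ)/ma-def2-SVP (with p functions on hydrogen) in a conductor-like polarizable continuum model of acetonitrile.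

How high, then, is the barrier? At the level of the geometries the calculation gives a barrier in electronic energy above the separated molecules at B3LYP-D3(BJ)/ma-def2-SVP (with p functions on hydrogen) in a conductor-like polarizable continuum model of acetonitrile that comes to 8.5 kcal/mol. The single-point treatment yields a barrier in electronic energy above the separated molecules at ωB97X-D/def2-TZVP//B3LYP-D3(BJ)/ma-def2-SVP (with p functions on hydrogen) in a conductor-like polarizable continuum model of acetonitrile that comes to 13.7 kcal/mol. For this last quantity, the blind forecast of 21.0 kcal/mol for the barrier in electronic energy above the separated molecules at ωB97X-D/def2-TZVP//B3LYP-D3(BJ)/ma-def2-SVP (with p functions on hydrogen) in a conductor-like polarizable continuum model of acetonitrile came out 7.3 kcal/mol too high.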